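B: Where on the path from open chain to ring does the saddle point lie?

A: Start from the drawing: `C/[CH:8]=[CH:5]/[CH-:7][N+:6]#[C:3]c1cccc(F)c1>>C[C@H:8]1[CH:5]=[CH:7][N:6]=[C:3]1c1cccc(F)c1`. As drawn, from left to right, this step is a 1,5-electrocyclisation of a C-vinyl nitrile ylide.

B: Which bonds have to change?

A: C3-C8 forms. C5-C8 drops to a single bond, C3-N6 drops from a triple to a double bond, and C7-C5 rises to a double bond. The drawn product holds a five-membered ring.

B: What sits on the two ends of the new bond?

A: C8 carries a methyl group and C3 a fluorophenyl group. The formal charges of the reactant stand on N6, positive, and C7, negative; the product as drawn has none.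

B: How long is the new bond at the saddle point, and what of the chain bonds?

A: By bond order is meant the Wiberg bond order in the IAO basis, by charge the IAO charge, at B3LYP-D3(BJ)/def2-SVP. The optimised structure at the saddle point has C3-C8 measuring 2.44 Å at the transition state. The ring has C3-C8 measuring 1.52 Å at the product end of the path. In bond order the saddle point shows C3-C8 with a bond order of 0.31 at the transition state, beside C7-C5 with a bond order of 1.34 and C5-C8 with a bond order of 1.54. C3-C8 has made 25% of its change in bond order.

B: And C7-N6, drawn single on both sides?

A: There the calculation has C7-N6 with a bond order of 1.41.

B: Does either end of the new bond take up charge?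

A: The fluorophenyl end has a charge of -0.06 e on C3 at the reactant end of the path, then a charge of 0.01 e on C3 at the transition state. The methyl end has a charge of -0.13 e on C8 at the reactant end of the path, then a charge of -0.14 e on C8 at the transition state.

B: So where does it lie?

A: The saddle point is early, and the path runs in one stage.

B: How high is the climb, and where does the step end?

A: Energies are given in free energy (low modes after Grimme, 1 atm) at ωB97M-V/def2-TZVP//B3LYP-D3(BJ)/def2-SVP in the gas phase and a barrier is counted from the reactant at its lowest located minimum, unless something else is named. The calculation gives a 10.0 kcal/mol barrier in free energy (low modes after Grimme, 1 atm) above the reactant at its lowest located minimum at ωB97M-V/def2-TZVP//B3LYP-D3(BJ)/def2-SVP in the gas phase. The profile closes with a reaction energy of -45.1 kcal/mol in free energy (low modes after Grimme, 1 atm) between the reactant and the product, each at its lowest located minimum at ωB97M-V/def2-TZVP//B3LYP-D3(BJ)/def2-SVP in the gas phase.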